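How high is the barrier for this step, and how close does someone come who reasons from the structures alone?

Let us start with what the forecaster could see: the structures, the bonds that change, the level, the medium and the question. It could see no number of the calculation, neither an energy nor a length. So we look at the drawings first, just as it did. In `[C-:5]#[N+:8][CH2:2]COCC`, C2 is a methylene carbon at the end of an ether chain, and the chain's oxygen stands two bonds away from it. C2 is bonded to N8, which bears a formal positive charge, and N8 is triply bonded to the terminal carbon C5, which bears a formal negative charge. In `CCOC[CH2:2][C:5]#[N:8]`, C2 is bonded to C5, C5 is triply bonded to N8, and the formal charges are gone. So C2-N8 breaks and C2-C5 forms.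

The step drawn here, read from left to right, is a rearrangement of an isocyanide to a nitrile.

Now let us follow the reasoning, one step at a time. The forecaster pictured C2 passing from N8 to C5 and bridging the two. It argued that C2 would need a partial bond to both ends at the top of the climb. It thought that this passage, with its reorganised electron density, should be what the barrier pays for. The next question was the ether chain. The forecaster judged that the oxygen would offer C2 little direct stabilisation. It expected C2 to behave like a simple primary alkyl carbon, and it reasoned that the barrier should lie in the range of plain alkyl cases.

The same picture was meant to yield the geometry. The forecaster expected C2-C5 to be long at the transition state. It expected C2-N8 to be stretched from its normal length, and it thought that the two lengths should lie close to each other. The forecaster pictured C2 sitting roughly symmetrically over the other two atoms. It concluded that such a near-symmetric bridge should make the transition state central.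

With that reasoning laid out, we can turn to the calculation. Everything on energy below rests on one convention: the level is ωB97M-V/def2-TZVP//B3LYP-D3(BJ)/def2-SVP in the gas phase and the energies are given in electronic energy, unless something else is named; a barrier is counted from the reactant at its lowest located minimum.

Take the height of the climb first. The barrier in electronic energy above the reactant at its lowest located minimum in the gas phase, always with the saddle point and the minima on both sides as optimised at B3LYP-D3(BJ)/def2-SVP, comes to 44.6 kcal/mol at B3LYP-D3(BJ)/def2-SVP, 40.4 kcal/mol at M06-2X/6-311+G(d,p), 40.8 kcal/mol at M06-2X/def2-TZVP, 45.7 kcal/mol at ωB97X-D/def2-SVP and 39.4 kcal/mol at ωB97M-V/def2-TZVP. The blind forecast of 38.0 kcal/mol for the barrier in electronic energy above the reactant at its lowest located minimum at ωB97M-V/def2-TZVP//B3LYP-D3(BJ)/def2-SVP in the gas phase came out 1.4 kcal/mol too low, which counts as a hit.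

What does a surrounding medium do to that climb? Going from the gas phase to the SMD (solvation model based on density) continuum model of acetonitrile at B3LYP-D3(BJ)/def2-SVP, in electronic energy, moves the barrier, counted from the reactant at its lowest located minimum, by 0.8 kcal/mol, which counts as about the same. Going from the gas phase to the SMD (solvation model based on density) continuum model of toluene at B3LYP-D3(BJ)/def2-SVP, in electronic energy, moves the barrier, counted from the reactant at its lowest located minimum, by 0.3 kcal/mol, which counts as about the same. For the step as a whole, the calculation adds a reaction energy in electronic energy between the separate, relaxed molecules of the two sides at ωB97M-V/def2-TZVP//B3LYP-D3(BJ)/def2-SVP in the gas phase that comes to -21.0 kcal/mol.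

Now for the shape of the climb. The path runs in one stage, and the saddle point has a single imaginary frequency of 462i cm-1. Of the stretching of the two forming and breaking bonds in the imaginary mode, C2-C5 makes up 42%, and of the stretching of the two forming and breaking bonds in the imaginary mode, C2-N8 makes up 58%.

Let us take the two bonds one at a time, with the forming bond to begin with. It settles at C2-C5 at 1.46 Å at the product end of the path, and on the way there the molecule passes C2-C5 at 1.81 Å at the transition state. The forecast of 1.85 Å for C2-C5 came out 0.04 Å too long, which counts as a hit.

The breaking bond comes next. The optimised structures take it from C2-N8 at 1.42 Å at the reactant end of the path to C2-N8 at 1.87 Å at the transition state. The forecast of 1.80 Å for C2-N8 came out 0.07 Å too short, which counts as a hit.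

One more convention is needed before we look at the electrons: by bond order is meant the Wiberg bond order in the IAO basis, by charge the IAO charge, at B3LYP-D3(BJ)/def2-SVP. The three reacting atoms carry -0.16 e on C2 at the reactant end of the path, -0.12 e on N8 and -0.10 e on C5. Across the climb these become -0.14 e on C2 at the transition state, -0.20 e on N8 and -0.09 e on C5.

That leaves the question of how far the two bonds have come. The computed pair stands at a bond order of 0.54 for C2-C5 and a bond order of 0.44 for C2-N8. C2-C5 has made 49% of its change in bond order, and C2-N8 has made 57% of its change in bond order. The two forming and breaking bonds have made 53% of their change in bond order on average, with a synchronicity of 0.93 at the transition state. The blind forecast that the transition state would be central holds: the transition state is central.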